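Put the reaction on the board and read the groups off it before anything else: `N#C[C:5]#[N+:9][O-:6].N#C/[CH:8]=[CH:7]/Cl>>N#C[C:5]1=[N:9][O:6][C@H:7](Cl)[C@H:8]1C#N`. What sits on the left-hand partner? You see a chain of three atoms, C5, N9 and O6, with a formal plus charge on N9, a formal minus charge on O6 and a cyano group on C5. C5 is triply bonded to N9, and O6 stands at the end of the chain, so you are looking at a nitrile oxide. And the other partner? It is an alkene, with C7 doubly bonded to C8. C8 carries a cyano group and a hydrogen, C7 carries a chlorine and a hydrogen, and as drawn the cyano group and the chlorine stand on opposite sides of the double bond. Each end of the alkene bears one group, and the two groups differ.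

Which atoms meet? The product tells you. There C5 is bonded to C8 and O6 is bonded to C7, so each end of the chain has taken one end of the alkene, and the oxygen sits on the carbon that bears the chlorine. A ring of five atoms closes, running C5, N9, O6, C7, C8. Two bonds form, C5-C8 and O6-C7, in the same step. What becomes of the multiple bonds? The triple bond C5-N9 drops to a double bond, and C8-C7 drops to a single bond. The formal charges on N9 and O6 are gone in the product as drawn. The cyano group on C5 stays where it was, now on a ring carbon, and C7 and C8 are both stereocentres as drawn. At the saddle point the reacting atoms form a ring of five atoms.

No structure was relaxed in a solvent: each number there rests on single points at the gas-phase geometries and is set against the gas phase; energies are electronic, at B3LYP-D3(BJ)/def2-SVP, the barrier counted from the complex of the two partners; 0.5 kcal/mol or less counts as about the same. The calculation gives this step a barrier of 19.8 kcal/mol in the gas phase. In acetonitrile the conductor-like model lowers the barrier by 2.1 kcal/mol and SMD lowers it by 2.2 kcal/mol. In toluene the conductor-like model lowers the barrier by 1.1 kcal/mol and SMD lowers it by 0.2 kcal/mol: the second counts as about the same as in the gas phase. Of the two solvents in the conductor-like model, acetonitrile gives the lower barrier, by 1.0 kcal/mol. Charges are IAO charges. The labelled atoms are C5, N9 and O6 of the nitrile oxide chain and C7 and C8 of the alkene, and at them C5-C8 and O6-C7 form, C5-N9 drops to a double bond and C8-C7 drops to a single bond. Signs aside, the labelled atoms bear 0.19 e less charge at the transition state than at the reactant end of the path. Take 100 steps computed alike whose labelled atoms bear over 0.10 e less charge, signs aside, at the transition state: acetonitrile in the conductor-like model lowers the barrier in 31 of them, leaves it about the same in 37 and raises it in 32; this step is among the 31 with the lower barrier; in SMD acetonitrile lowers this step's barrier.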